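For the step `C[C:6]#[N+:1][O-:8].COC[C:4]#[CH:9]>>COC[c:4]1[c:6](C)[n:1][o:8][cH:9]1`, which bonds change between the two sides, and what margin belongs to a further step of the same class? The step drawn here, read from left to right, is a 1,3-dipolar cycloaddition of a nitrile oxide to an alkyne.

Two bonds have to be made: C6-C4, from the nitrile carbon to the substituted alkyne carbon, and O8-C9, from the oxygen to the alkyne carbon bearing hydrogen. The product holds every atom of both reactants. The left side holds acetonitrile oxide, in which C6 carries a methyl group and is triply bonded to N1. N1 bears the formal positive charge, and O8, bonded to N1, bears the formal negative charge. Beside it stands methyl propargyl ether, a terminal alkyne: C4 carries the methoxymethyl group and C9 carries a hydrogen. The right side holds one molecule, an isoxazole, whose five-membered ring carries no formal charges. C6-N1 and C4-C9, triple bonds on the left, are double bonds in that ring.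

A reaction energy is the difference between the separate, relaxed molecules of the two sides; only the level of the energy changes: the geometries are those of B3LYP-D3(BJ)/def2-SVP; the comparison is of electronic energies in the gas phase. This step's reaction energy reads -82.2 kcal/mol at B3LYP-D3(BJ)/def2-SVP and -76.1 kcal/mol at B3LYP-D3(BJ)/def2-TZVP; the shift is +6.1 kcal/mol. Within the class, over 231 counted steps, the shift has a median of +6.5 kcal/mol, eight of ten from +5.4 kcal/mol to +7.7 kcal/mol; this step is among those counted and lies inside that span. For a further step in this class, its reaction energy at B3LYP-D3(BJ)/def2-SVP plus 6.5 kcal/mol stands for the one at B3LYP-D3(BJ)/def2-TZVP, with a margin of 1.2 kcal/mol (how far the span above reaches from its median); the margin tells how well the one level can stand in for the other in this class, not how accurate either is. Applied to this step, the rule turns -82.2 kcal/mol into -75.7 kcal/mol (plus 6.5 kcal/mol), where B3LYP-D3(BJ)/def2-TZVP gives -76.1 kcal/mol; 0.4 kcal/mol apart, inside the margin.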